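`COc1cccc([C:5]#[C:3][CH2:2][N+:7](C)(C)[O-:6])c1>>COc1cccc([C:5](=[C:3]=[CH2:2])[O:6][N:7](C)C)c1`

`C[N+:7](C)([O-:6])[CH2:2][C:3]#[C:5]c1ccc(C#N)cc1>>C[N:7](C)[O:6][C:5](c1ccc(C#N)cc1)=[C:3]=[CH2:2]`

Taken from left to right as drawn, each of the two reactions is a [2,3] shift of propargylamine N-oxides to O-allenyl hydroxylamines.

The 3-methoxyphenyl member and the 4-cyanophenyl member have the same reacting chain. On the left-hand side of each, an aryl ring is bonded to C5, C5 is triple-bonded to C3, C3 is bonded to the methylene carbon C2, and C2 is bonded to N7. N7 carries two methyl groups and O6, with a formal positive charge on N7 and a formal negative charge on O6. On the right-hand side, both formal charges are gone, and O6 links C5 to N7.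

The right-hand side has one bond that the left-hand side lacks: C5-O6 forms. One bond of the left-hand side is lost: C2-N7 breaks. Along the carbon chain, C5-C3 drops to a double bond and C3-C2 rises to a double bond, which gives an allene running from C5 to a methylene end at C2.

The one change from member to member is the substituent on the aryl ring. On each side, the ring is bonded directly to C5, an atom whose bonds change, and the substituent lies further off. In the 3-methoxyphenyl member, the methoxy group stands two ring bonds from the ring carbon attached to C5. In the 4-cyanophenyl member, the cyano group stands three ring bonds from that carbon.

Either member's reaction energy is a difference between the reactant and the product, each at its lowest located minimum: right-hand side less left-hand side; lower means further towards the negative; at 1.0 kcal/mol or less apart, two reaction energies are too close to call; what is compared throughout is the reaction energy at B3LYP-D3(BJ)/def2-SVP in the gas phase; reactants and products keep the structures optimised at B3LYP-D3(BJ)/def2-SVP, where their harmonic frequencies are computed as well; in the free energies the temperature is 298.15 K and each molecule is an ideal gas at 1 atm.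

The 3-methoxyphenyl member has a reaction energy of -19.0 kcal/mol in electronic energy, the 4-cyanophenyl member one of -20.7 kcal/mol; the two differ by 1.7 kcal/mol, with the 4-cyanophenyl member the lower.

For the reaction energy in free energy the calculation returns -21.2 kcal/mol for the 3-methoxyphenyl member and -22.4 kcal/mol for the 4-cyanophenyl member, so that the 4-cyanophenyl member lies 1.2 kcal/mol lower.

The difference, the 4-cyanophenyl member's reaction energy less the 3-methoxyphenyl member's, is what a formal exchange would cost or give: the 4-cyanophenyl member's reaction forwards together with the 3-methoxyphenyl member's backwards.

The step from electronic energy to free energy changes the reaction energy of the 3-methoxyphenyl member by -2.2 kcal/mol and that of the 4-cyanophenyl member by -1.7 kcal/mol; the difference was -1.7 kcal/mol and becomes -1.2 kcal/mol: a change of 0.5 kcal/mol.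

Within the class (46 counted pairs from 36 reactions), a reaction energy shifts by 1.8 kcal/mol in the median, a difference by 0.3 kcal/mol (sizes only); eight in ten differences change by 1.0 kcal/mol at most; of 25 pairs with a lower member in electronic energy, that member is still the lower in free energy in 23, the other one in none, and the call is too close in 2; this pair is one of the pairs counted for the class.

For one more pair from the class, estimate the difference in free energy by the one in electronic energy; eight times out of ten the two lie within 1.0 kcal/mol; the lower member stays the lower in 23 of 25 pairs that can be ranked; a difference changes by 0.3 kcal/mol in the median, a reaction energy on its own shifts by 1.8 kcal/mol: at least twice as much; the accuracy of the harmonic treatment is not what these counts test.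

In this pair the difference changes by 0.5 kcal/mol, within the rule's 1.0 kcal/mol; in electronic energy as in free energy, the lower reaction energy belongs to the 4-cyanophenyl member.

How often such an estimate holds was counted on some computed cases of the class; for further cases it may hold less often.

The electronic reaction energies are better taken from ωB97M-V/def2-TZVP, which on the same geometries gives -12.9 kcal/mol for the 3-methoxyphenyl member and -14.9 kcal/mol for the 4-cyanophenyl member.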